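The forecaster pictured a four-membered ring on seeing `C[N:6]([CH:2]=O)[CH:5]=O`. Let us draw it as we go. N6 carries a methyl group and two formyl groups, one at C2 and one at C5, and H5 is the formyl hydrogen on C5. The products are `C[N:6]=[C:5]=O` and `O=[CH2:2]`. So the bookkeeping on the board is short: C5-H5 breaks, C2-H5 forms, N6-C2 breaks, and the four atoms H5, C5, N6 and C2 make up the ring through which all of this passes.

Now the forecaster's reasoning, before we look at any number. The forecaster reasoned that H5 would travel as a hydride-like unit from C5 to C2 while N6-C2 gives way in the same motion. It reasoned that the hydrogen would have to cross between two carbons held apart by the nitrogen, so that the ring should be tight and the overlap for the transfer should be poor. The forecaster argued, mistakenly, that both formyl groups would have to give up their conjugation with the nitrogen lone pair on the way; only the one at C2 must, since N6-C5 becomes a double bond. It thought that C2 would have to pyramidalize to accept the incoming hydrogen. The methyl group on nitrogen was expected to offer only mild help. From all this the forecaster expected a costly barrier and put a figure on it.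

On the geometry, the forecaster expected the bond from C5 to H5 to be stretched past its normal length at the saddle point. It expected the new bond from C2 to H5 to be the longer of the two, because the carbonyl carbon would be only partly rearranged. The forecaster judged that bond breaking and bond forming would stand at about the same midway point, and it concluded that the transition state would be central.

We turn to the calculation and begin with the shape of the path, where the path runs in one stage. For the hydrogen itself, along the path C5-H5 and C2-H5 change together. At the start the calculation gives C5-H5 at 1.11 Å at the reactant end of the path and N6-C2 at 1.39 Å. At the saddle point we find lengths of 1.30 Å for C2-H5 and 1.61 Å for C5-H5 and 1.72 Å for N6-C2 at the transition state. For the hydrogen between its two carbons, C2-H5 at the transition state, 1.30 Å, is shorter than C5-H5, 1.61 Å. The end point of that new bond is C2-H5 at 1.12 Å at the product end of the path.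

How far has each bond gone? A word on conventions: charges are IAO charges and bond orders are Wiberg bond orders in the IAO basis, at B3LYP-D3(BJ)/def2-SVP. For the hydrogen's old bond, C5-H5 stands at 73% of its change in bond order at the transition state, and for its new one, C2-H5 stands at 63% of its change in bond order. For the amide bond that has to go, N6-C2 stands at 51% of its change in bond order. Over the set, the three forming and breaking bonds have made 62% of their change in bond order on average. The remaining ring bond, from N6 to C5, shows an N6-C5 bond order of 1.52.

What does H5 carry as it crosses? The calculation gives a charge of 0.10 e on H5 at the reactant end of the path and then a charge of 0.02 e on H5 at the transition state. The carbon it leaves has a charge of 0.31 e on C5 at the reactant end of the path and then a charge of 0.47 e on C5 at the transition state. The carbon it joins has a charge of 0.31 e on C2 at the reactant end of the path and then a charge of 0.21 e on C2 at the transition state.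

Now we need energies, and the convention comes with them: what follows is electronic energy at ωB97M-V/def2-TZVP on geometries from B3LYP-D3(BJ)/def2-SVP in the gas phase wherever nothing else is named, with each barrier counted from the minimum at the reactant end of the path. For the climb to the four-membered ring the calculation gives a barrier of 76.1 kcal/mol in electronic energy above the minimum at the reactant end of the path at ωB97M-V/def2-TZVP//B3LYP-D3(BJ)/def2-SVP in the gas phase. Across the whole step it gives a reaction energy of 28.9 kcal/mol in electronic energy between the minima at the two ends of the path at ωB97M-V/def2-TZVP//B3LYP-D3(BJ)/def2-SVP in the gas phase.

That leaves the guesses, which we take one by one. On the height of the climb, the blind forecast of 58.0 kcal/mol for the barrier in electronic energy above the minimum at the reactant end of the path at ωB97M-V/def2-TZVP//B3LYP-D3(BJ)/def2-SVP in the gas phase came out 18.1 kcal/mol too low. On the new bond to hydrogen, the blind forecast of 1.45 Å for C2-H5 at the transition state came out 0.15 Å too long, which counts as a hit. On the old bond to hydrogen, the forecast of 1.30 Å for C5-H5 came out 0.31 Å too short. On where the saddle point sits along the path, the blind forecast that the transition state would be central does not hold: this is a late transition state.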